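`[H]/N=C(/N/N=C/c1ccc(N(C)C)cc1O)N/N=C/c1ccc(N(C)C)[c:2]c1OC[CH:9]=[CH2:7]`

The two bonds we write on the board are C9-C2 and C7-C9, in the step as drawn: `[H]/N=C(/N/N=C/c1ccc(N(C)C)cc1O)N/N=C/c1ccc(N(C)C)[c:2]c1OC[CH:9]=[CH2:7]>>[H]/N=C(/N/N=C/c1ccc(N(C)C)cc1O)N/N=C/c1ccc(N(C)C)[c:2]2c1OC[C@H:9]2[CH2:7]`. C9-C2 is the new bond, and C7-C9 drops to a single bond; nothing on the drawing breaks outright. The reaction is a five-membered ring closure by an aryl radical onto an allyl group.

Let us read the neighbours of the reacting atoms. C2 is the ring carbon with the open valence. On one side of it stands the ring carbon bearing the dimethylamino group, and on the other the ring carbon bearing the ether oxygen. That oxygen carries a methylene group, the methylene carries C9, and C9 is double-bonded to the terminal carbon C7. In the product, C2 and C9 close a ring through the oxygen and the methylene, and C7 is a methylene carbon with the open valence. The second aryl arm, with its hydroxyl group, is drawn the same on both sides.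

So we have two questions about geometry. How far apart are C9 and C2 in the transition state, and how much has C7-C9 stretched there?

The allyl group of the left-hand structure has a C7-C9 separation of 1.32 Å in the path's first minimum. The optimised saddle point shows C9-C2 measuring 2.28 Å at the saddle, beside C7-C9 at 1.35 Å in the transition structure. The right-hand structure has C9-C2 measuring 1.52 Å at the product end, beside C7-C9 measuring 1.49 Å at the path's product end.

Now we turn to the energy: how high is the climb, and where does the step finish? For both answers, the zero is the path's first minimum, with gas-phase free energy (298 K, 1 atm, low modes after Grimme). The source of both geometries and energies is OrbMol v2 (a neural network potential). For the climb, we write down a barrier of 6.0 kcal/mol. For the step as a whole, we write down a -28.3 kcal/mol reaction energy from start to end of the path. The path was followed from one starting conformer. The potential was trained to match ωB97M-V in def2-TZVPD.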